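The forecaster could see the two structures, the bonds that change, the level, the medium and the question asked. It could see no number of the calculation, no energy and no distance.

The step is drawn as `CC[N:1]=[N+:3]=[N-:4].CCO[C:7](C)=[CH2:5]>>CCO[C@@:7]1(C)[N:1](CC)[N:3]=[N:4][CH2:5]1`. The step drawn here, read from left to right, is a 1,3-dipolar cycloaddition of an azide to an alkene. Partner A is `CC[N:1]=[N+:3]=[N-:4]`, which bears N1, N3 and N4, and partner B is `[CH2:5]=[C:7](C)OCC`, which bears C5 and C7.

What do the structures show? In partner A the ethyl group is bonded to N1, and N1, N3 and N4 form a chain. N3 carries a formal positive charge and the terminal N4 a formal negative charge. In partner B, C5 is a methylene end joined by a double bond to C7, and C7 also bears an ethoxy group and a methyl group. Two bonds form, N1-C7 and N4-C5. C7-C5 drops to a single bond, and N1-N3 drops to a single bond. The product is a ring of five atoms.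

What would the two forming bonds look like at the transition state? The forecaster reasoned that the ethoxy oxygen would push electron density onto C5. It reasoned that C7 would be the carbon able to bear positive charge. The forecaster thought that N4 would be the electrophilic end of the dipole and that it would reach toward C5. N1 should then close onto C7, where the two groups on that carbon should stabilize any cationic character. The forecaster expected a markedly uneven transition state, with N4-C5 advanced and N1-C7 behind it.

How long should those two bonds be? N4-C5 was expected to be a bond well on the way to forming. N1-C7 was expected to be noticeably longer, since charge stabilization at C7 should let that bond close late.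

How would the saddle point look as a whole? The forecaster reasoned that one bond would be advanced and the other behind it. The forecaster concluded that the saddle point would be central overall.

How high should the barrier be? The forecaster thought that azide additions would be slow by nature. It reasoned that the donor ethoxy group would lower the electronic barrier. The forecaster assumed that the complex would already have paid part of the lost freedom of motion. It expected that tightening the two fragments would still cost entropy. The forecaster judged the barrier above the complex from these considerations.

What does the calculation make of the path itself? The path runs in one stage, and the saddle point carries a single imaginary frequency of 356i cm-1.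

Now the distances at that saddle point. The optimised structure has an N1-C7 distance of 2.26 Å at the transition state. The forecast of 2.45 Å for N1-C7 came out 0.19 Å too long. At the other end of the forming ring stands an N4-C5 distance of 2.06 Å. The forecast of 2.05 Å for N4-C5 came out 0.01 Å too short, which counts as a hit. The closed ring has an N1-C7 distance of 1.47 Å at the product end of the path and an N4-C5 distance of 1.47 Å.

How far have the bonds come? By bond order is meant the Wiberg bond order in the IAO basis, by charge the IAO charge, at B3LYP-D3(BJ)/def2-SVP. The saddle point carries N1-C7 with a bond order of 0.24 at the transition state and N4-C5 with a bond order of 0.43. Among the bonds the partners bring along, it carries N1-N3 with a bond order of 1.43, C7-C5 with a bond order of 1.43 and N3-N4 with a bond order of 2.00. N1-C7 has covered 25% of the way to its product bond order, and N4-C5 has covered 42% of the way to its product bond order. The two forming bonds have made 34% of their change in bond order on average, with a synchronicity of 0.74 at the transition state. The blind forecast that the transition state would be central does not hold: the saddle point is early.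

How do the frontier orbitals of the two partners line up in energy? The gap from the HOMO of partner B to the LUMO of partner A at B3LYP-D3(BJ)/def2-SVP, 5.4 eV, is smaller than the gap from the HOMO of partner A to the LUMO of partner B at B3LYP-D3(BJ)/def2-SVP, 8.0 eV.

What does the whole step yield? Energies are given in free energy (harmonic, 1 atm) at ωB97M-V/def2-TZVP//B3LYP-D3(BJ)/def2-SVP in the gas phase and a barrier is counted from the complex of the two partners, unless something else is named. The calculation gives a reaction energy of -19.6 kcal/mol in free energy (harmonic, 1 atm) between the minima at the two ends of the path at ωB97M-V/def2-TZVP//B3LYP-D3(BJ)/def2-SVP in the gas phase.

How high is the climb to the saddle point? Keeping the structures of the saddle point and of the minima on both sides as B3LYP-D3(BJ)/def2-SVP gave them, the barrier in free energy (harmonic, 1 atm) above the complex of the two partners in the gas phase is 23.5 kcal/mol at B3LYP-D3(BJ)/def2-SVP, 23.8 kcal/mol at B3LYP/6-31G(d), 27.9 kcal/mol at M06-2X/6-311+G(d,p), 27.3 kcal/mol at ωB97X-D/def2-SVP and 28.1 kcal/mol at ωB97M-V/def2-TZVP. The blind forecast of 25.0 kcal/mol for the barrier in free energy (harmonic, 1 atm) above the complex of the two partners at ωB97M-V/def2-TZVP//B3LYP-D3(BJ)/def2-SVP in the gas phase came out 3.1 kcal/mol too low.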